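Every bond stays in place across this step: the isoxazole with its tert-butyl group, the amide link, and the pyrrolidine ring keep their connections, and the stereocentre beside the amide carbonyl keeps its configuration. The structure is `CC(C)(C)c1cc(NC(=O)[C@@H]2CCC[N:3]2[CH:5]2[CH2:2][CH2:1][O:4][CH2:6][CH2:7]2)on1`. The step is a tetrahydropyran ring passing out of its chair. The moving ring runs C2-C1-O4-C6-C7-C5, and the bond C5-C2 completes it. O4 lies across the ring from C5, with C1 and C6 as its neighbours, while C2 and C7 flank C5. These four ring carbons carry hydrogens alone. C5 bears the ring's sole substituent, N3, the pyrrolidine nitrogen. From N3, the pyrrolidine leads to the carbon bearing the amide, and the amide nitrogen connects to the isoxazole, with the tert-butyl group at the far end of the molecule. The source of both energies and geometries is a neural network potential named OrbMol v2. The drawing leaves several matters open. Which shape does the tetrahydropyran ring take at each end of the step? Where does N3 stand on C5 at the start? How does the total pucker of the ring change along the path? How much energy does the passage cost, and where does the end lie against the start? The ring begins as a chair and finishes as a twist-boat. The potential imitates ωB97M-V/def2-TZVPD. In the chair, N3 on C5 is equatorial. The total pucker of the ring moves from 0.57 Å through 0.59 Å in the transition state to 0.79 Å. The zero is the starting form, in gas-phase electronic energy, except where stated. The path from the chair to the twist-boat crosses a saddle point 10.7 kcal/mol above the start in electronic energy. The barrier belongs to a single initial conformer. The second minimum sits 5.4 kcal/mol above the first in electronic energy. The twist-boat is held in place by 5.3 kcal/mol in electronic energy for the reverse step. The step carries 10.3 kcal/mol as the free energy of activation at 298 K (low modes after Grimme). In free energy at 298 K the end lies at 5.1 kcal/mol against the start. The inverted chair lies beyond this step and was left out.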